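What can be claimed from the drawing alone? Here it is: `CC(C)C/[C:1]([CH2:6]C(C)C)=[O+:9]/[O-:4]>>CC(C)C/[C:1](=[CH:6]/C(C)C)[O:9][OH:4]`. On the left, C1 carries two isobutyl groups and a double bond to O9. O9 bears the formal positive charge, and the end oxygen O4 bears the formal negative charge. In one of the isobutyl groups the methylene carbon is C6, which holds H6 and an isopropyl group. The other isobutyl group is drawn alike on both sides. As drawn, from left to right, this step is a 1,4-shift of a hydrogen from the syn alkyl group of a carbonyl oxide to its end oxygen.

What has to change? H6-C6 breaks and H6-O4 forms. The oxygen-oxygen bond is drawn on both sides. C6-C1 rises to a double bond, and C1-O9 drops to a single bond. That is the bookkeeping, and it says nothing about timing or cost. So what has to be known? What motion carries the transition state? How long are the two bonds to H6 there? Is one of them further on than the other? Does the carbon skeleton take part? How high is the barrier, and where does the step end?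

Take the motion. The optimised structure has a single imaginary frequency of 1563i cm-1. Of the stretching of the two forming and breaking bonds in the imaginary mode, H6-O4 makes up 57%.

Now the geometry. The calculation places H6-O4 at 1.33 Å and H6-C6 at 1.37 Å at the transition state. For scale, it also has H6-C6 measuring 1.11 Å at the reactant end of the path and H6-O4 measuring 0.97 Å at the product end of the path.

Two lengths of two different bonds need a common measure. Here, by bond order is meant the Wiberg bond order in the IAO basis, by charge the IAO charge, at B3LYP-D3(BJ)/def2-SVP. The structure has an H6-O4 bond order of 0.40 at the transition state and an H6-C6 bond order of 0.47. H6-O4 has made 45% of its change in bond order, and H6-C6 has made 48% of its change in bond order. Is either bond further on? H6-C6 and H6-O4 are about equally far along at the transition state, with a synchronicity of 0.96 at the transition state. And the carbon skeleton? The same structure carries a C6-C1 bond order of 1.32 at the transition state and a C1-O9 bond order of 1.30.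

Where between the two ends does this structure lie? The two forming and breaking bonds have made 47% of their change in bond order on average, and the transition state is central. Is there any break in the sequence along the way? Along the path the bonds change in one stage.

What of the charge on the travelling hydrogen and on the oxygen receiving it? The calculation has H6 with a charge of 0.17 e at the reactant end of the path and H6 with a charge of 0.24 e at the transition state. For the oxygen it has O4 with a charge of -0.47 e at the reactant end of the path and O4 with a charge of -0.40 e at the transition state.

Only the cost remains open. For the energies, energies are given in electronic energy at ωB97M-V/def2-TZVP//B3LYP-D3(BJ)/def2-SVP in the gas phase, unless something else is named, and a barrier is counted from the minimum at the reactant end of the path. How high is the climb? The step needs a 16.9 kcal/mol barrier in electronic energy above the minimum at the reactant end of the path at ωB97M-V/def2-TZVP//B3LYP-D3(BJ)/def2-SVP in the gas phase. And where does it end? It closes with a reaction energy of -14.3 kcal/mol in electronic energy between the minima at the two ends of the path at ωB97M-V/def2-TZVP//B3LYP-D3(BJ)/def2-SVP in the gas phase.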